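`C[N:1]1[C:10](=[O:9])[C:8](=[O:7])[CH:2]=[C:6]1c1cccnc1`

Let us look at the ring on the board before anything else. It is a five-membered ring of N1, C10, C8, C2 and C6. N1 carries a methyl group, C10 and C8 are neighbouring carbonyl carbons bearing O9 and O7, C2 carries the one ring hydrogen, and C6 carries a pyridine ring. Here is the step as drawn: `C[N:1]1[C:10](=[O:9])[C:8](=[O:7])[CH:2]=[C:6]1c1cccnc1>>C/[N:1]=[C:6](\c1cccnc1)[CH:2]=[C:8]=[O:7].[C-:10]#[O+:9]`

The step drawn here, read from left to right, is a loss of carbon monoxide from a pyrrole-2,3-dione to an imidoylketene.

Now we read off what the drawing demands. Two bonds break, N1-C10 and C10-C8, and C10 leaves with O9 as carbon monoxide. In the same step N1-C6 rises to a double bond, C8-C2 rises to a double bond, C10-O9 rises to a triple bond, and C2-C6 drops to a single bond.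

So what is open? How high is the climb to the saddle point? When we say "the barrier", which number do we mean? How far does that number move with the kind of energy, and how far with the method?

Before any number, we fix our terms: unless something else is named, an energy here is an electronic energy at ωB97M-V/def2-TZVP on geometries from B3LYP-D3(BJ)/def2-SVP in the gas phase, and a barrier is counted from the reactant at its lowest located minimum. On that footing the calculation finds a barrier of 43.0 kcal/mol in electronic energy above the reactant at its lowest located minimum at ωB97M-V/def2-TZVP//B3LYP-D3(BJ)/def2-SVP in the gas phase.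

Let us walk through the kinds of energy. For zero-point energy we write down a barrier of 39.5 kcal/mol in electronic energy with zero-point energy above the reactant at its lowest located minimum at ωB97M-V/def2-TZVP//B3LYP-D3(BJ)/def2-SVP in the gas phase. Enthalpy comes next, with a barrier of 40.3 kcal/mol in enthalpy above the reactant at its lowest located minimum at ωB97M-V/def2-TZVP//B3LYP-D3(BJ)/def2-SVP in the gas phase.

The free energy of activation is the gap in Gibbs free energy between the saddle point and the reactant, the quantity that enters a rate constant.

The harmonic treatment shows a barrier of 38.3 kcal/mol in free energy (harmonic, 1 atm) above the reactant at its lowest located minimum at ωB97M-V/def2-TZVP//B3LYP-D3(BJ)/def2-SVP in the gas phase. Changing the standard state, we write a barrier of 38.3 kcal/mol in free energy (harmonic, 1 M) above the reactant at its lowest located minimum at ωB97M-V/def2-TZVP//B3LYP-D3(BJ)/def2-SVP in the gas phase. Treating the low modes after Grimme brings us to a barrier of 38.6 kcal/mol in free energy (low modes after Grimme, 1 atm) above the reactant at its lowest located minimum at ωB97M-V/def2-TZVP//B3LYP-D3(BJ)/def2-SVP in the gas phase. With the other standard state we have a barrier of 38.6 kcal/mol in free energy (low modes after Grimme, 1 M) above the reactant at its lowest located minimum at ωB97M-V/def2-TZVP//B3LYP-D3(BJ)/def2-SVP in the gas phase. We can also take the whole move in one go: going from electronic energy to free energy (low modes after Grimme, 1 atm) at B3LYP-D3(BJ)/def2-SVP in the gas phase lowers the barrier, counted from the reactant at its lowest located minimum, by 4.4 kcal/mol.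

Now we hold the structures still and change the method. Keeping the structures of the saddle point and of the minima on both sides as B3LYP-D3(BJ)/def2-SVP gave them, the barrier in electronic energy above the reactant at its lowest located minimum in the gas phase is 45.0 kcal/mol at B3LYP-D3(BJ)/def2-SVP, 43.0 kcal/mol at M06-2X/def2-TZVP, 48.4 kcal/mol at PBE0-D3(BJ)/def2-TZVP, 46.4 kcal/mol at ωB97X-D/6-311+G(d,p) and 43.0 kcal/mol at ωB97M-V/def2-TZVP. We take the shifts one at a time. Set against B3LYP-D3(BJ)/def2-SVP, M06-2X/def2-TZVP//B3LYP-D3(BJ)/def2-SVP lowers the barrier, counted from the reactant at its lowest located minimum, by 2.0 kcal/mol, both in electronic energy in the gas phase. Set against B3LYP-D3(BJ)/def2-SVP, PBE0-D3(BJ)/def2-TZVP//B3LYP-D3(BJ)/def2-SVP raises the barrier, counted from the reactant at its lowest located minimum, by 3.4 kcal/mol, both in electronic energy in the gas phase. Set against B3LYP-D3(BJ)/def2-SVP, ωB97X-D/6-311+G(d,p)//B3LYP-D3(BJ)/def2-SVP raises the barrier, counted from the reactant at its lowest located minimum, by 1.4 kcal/mol, both in electronic energy in the gas phase.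

Where does the step lead? We find a 37.6 kcal/mol reaction energy in electronic energy between the minima at the two ends of the path at B3LYP-D3(BJ)/def2-SVP in the gas phase. We also find a 28.6 kcal/mol reaction energy in electronic energy between the minima at the two ends of the path at ωB97M-V/def2-TZVP//B3LYP-D3(BJ)/def2-SVP in the gas phase.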